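What has to happen to the bonds in `C/[N:7]=[CH:6]/O.C=[N:5][CH:9](C)C>>C=[N:5][CH:6](O)[N:7](C)[CH:9](C)C`, and what can be said of its barrier?

Two bonds have to be made, N5-C6 and C9-N7, and one has to be broken, C9-N5, while C6-N7 drops to a single bond. Its class: steps of two public data sets, computed anew, in which bonds between the same elements form, break and change their order in the same pattern.

Take the two molecules one at a time. The first, `C/[N:7]=[CH:6]/O`, is a chain of four heavy atoms: a methyl group on N7, a double bond from N7 to C6, and on C6 a hydroxyl group and one hydrogen. The second, `C=[N:5][CH:9](C)C`, is an imine: N5 carries a methylene group through a double bond and C9 through a single bond. C9 bears two methyl groups and one hydrogen, which together with C9 form an isopropyl group. Neither molecule bears a formal charge, and neither contains a ring as drawn.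

Now look at where C9 goes. It leaves N5 and ends up on N7, so the isopropyl group changes nitrogen. The place it gives up on N5 goes to C6, and N5 keeps its double bond to the methylene group. The methyl group on N7 and the hydroxyl group on C6 stay where they are, and no hydrogen changes its atom in this step. At the saddle point the reacting atoms N5, C6, N7 and C9 form a ring of four atoms. In the product, `C=[N:5][CH:6](O)[N:7](C)[CH:9](C)C`, C6 now bears N5, N7, the hydroxyl group and one hydrogen, and N7 bears C6, C9 and the methyl group.

Geometries from B3LYP-D3(BJ)/def2-SVP; on them electronic energies in the gas phase, barriers from the separated molecules. This step's barrier reads 80.3 kcal/mol at M06-2X/def2-TZVP and 79.2 kcal/mol at ωB97M-V/def2-TZVP, a move by -1.1 kcal/mol. Among the 106 steps of its class computed alike the median move is -0.8 kcal/mol; between -1.7 kcal/mol and 0.0 kcal/mol lie eight of ten: this step lies inside that span. For a next step of this class computed alike: add the class's median to the barrier at M06-2X/def2-TZVP and allow for 0.9 kcal/mol: in eight of ten or more of these steps the sum lay that near the barrier at ωB97M-V/def2-TZVP. For this step the sum is 79.5 kcal/mol and the barrier at ωB97M-V/def2-TZVP 79.2 kcal/mol: 0.3 kcal/mol apart, within the allowance; without the median added the miss is 1.1 kcal/mol; this step is itself among the 106 steps counted.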